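In `C[Si](C)(C)[N:9]=[N+:7]=[N-:5].CC(=O)[C:2](C)=[CH2:6]>>CC(=O)[C@@:2]1(C)[N:5]=[N:7][N:9]([Si](C)(C)C)[CH2:6]1` the bonds to be made are N9-C6 and N5-C2, and the double bonds N9-N7 and C6-C2 have to become single bonds. The step drawn here, read from left to right, is a 1,3-dipolar cycloaddition of an azide to an alkene.

The azide is trimethylsilyl azide, `C[Si](C)(C)[N:9]=[N+:7]=[N-:5]`. Its silicon atom carries three methyl groups and N9, and the three nitrogen atoms form an unbranched chain, N9, N7, N5, joined by two double bonds. N7 carries a formal positive charge and the end atom N5 a formal negative charge, while N9 carries no formal charge. The alkene is `[CH2:6]=[C:2](C)C(C)=O`. Its double bond C6-C2 joins a methylene end, C6, to C2, and C2 bears a methyl group and an acetyl group. The carbonyl carbon of the acetyl group is bonded directly to C2, and no bond of that group stands among the bonds that change.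

Each end of the azide chain meets one carbon of the alkene. N9, the nitrogen that bears silicon, bonds to the methylene end: N9-C6 forms. N5, the free end of the chain, bonds to the substituted carbon: N5-C2 forms. N9-N7 drops to a single bond, and C6-C2 drops to a single bond. N7-N5 is drawn as a double bond on both sides of the arrow. The product, `CC(=O)[C@:2]1(C)[CH2:6][N:9]([Si](C)(C)C)[N:7]=[N:5]1`, holds a new ring of five atoms, with no formal charges left on its nitrogen atoms. C2 is now a stereocentre, drawn with one configuration, with the methyl and acetyl groups as its two substituents outside the ring, and N9 bears the trimethylsilyl group.

B3LYP-D3(BJ)/def2-SVP, gas phase, for energies, geometries and harmonic frequencies alike; in this class two molecules meet at the saddle point, and both barriers count from the separated molecules. Zero-point energy is what a molecule's vibrations keep at absolute zero; a barrier takes in its change from starting point to saddle point. A correction of +1.1 kcal/mol leads from 12.9 kcal/mol in electronic energy to 14.0 kcal/mol with zero-point energy. In the 470 reactions counted for this class the median correction is +1.1 kcal/mol, four in five from +0.9 kcal/mol to +1.4 kcal/mol. A margin of 0.3 kcal/mol around the electronic barrier plus 1.1 kcal/mol took in at least four in five of these reactions: keep it for a further reaction. For this reaction the sum is 14.0 kcal/mol, the computed barrier 14.0 kcal/mol: a gap of 0.0 kcal/mol, inside the margin.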